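`C[O:2]/[N+:4](C)=[C-:1]\[CH:3]=[C:9]=[O:8]`

Student: How far does the barrier of this methoxy shift move when the same saddle point is evaluated at other levels?

Tutor: Let us begin with the ring in which the bonds change. At the saddle point the reacting atoms O2, N4, C1, C3 and C9 form a ring of five atoms. You can trace it in the reactant `C[O:2]/[N+:4](C)=[C-:1]\[CH:3]=[C:9]=[O:8]`. The methoxy oxygen O2 sits on the positively charged N4. N4 is joined to the negatively charged C1, C1 to C3, and C3 to the ketene carbon C9, which carries O8. The chain thus brings O2 and C9 to its two ends. In the product `C[O:2][C:9](=[O:8])[CH:3]=[C:1]=[N:4]C` the methoxy group stands on C9. So C9-O2 forms and O2-N4 breaks, and both formal charges are gone. What was a ketene end is now a methyl ester group, and N4, C1 and C3 make up a cumulated chain of double bonds.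

The saddle point and the minima on both sides of it were optimised at B3LYP-D3(BJ)/def2-SVP in the gas phase. Each other level is a single point on those same geometries. Two questions are open. What happens to the barrier when the dispersion term is left out of the energy? And what happens when we go to ωB97M-V/def2-TZVP?

Before any energy, the convention: energies are given in electronic energy at B3LYP-D3(BJ)/def2-SVP in the gas phase, unless something else is named, and a barrier is counted from the minimum at the reactant end of the path.

Take the shifts one at a time, starting with the level whose name stands closest to the geometry's own. In the calculation, going from B3LYP-D3(BJ)/def2-SVP to B3LYP/def2-SVP//B3LYP-D3(BJ)/def2-SVP, in electronic energy in the gas phase, moves the barrier, counted from the minimum at the reactant end of the path, by 0.1 kcal/mol, which counts as about the same. Next the other level: going from B3LYP-D3(BJ)/def2-SVP to ωB97M-V/def2-TZVP//B3LYP-D3(BJ)/def2-SVP, in electronic energy in the gas phase, raises the barrier, counted from the minimum at the reactant end of the path, by 5.0 kcal/mol.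

Now the barriers themselves, in the same order of levels. At the geometry's own level the methoxy shift has a barrier in electronic energy above the minimum at the reactant end of the path at B3LYP-D3(BJ)/def2-SVP in the gas phase that comes to 2.6 kcal/mol. The single points then yield a barrier in electronic energy above the minimum at the reactant end of the path at B3LYP/def2-SVP//B3LYP-D3(BJ)/def2-SVP in the gas phase that comes to 2.7 kcal/mol. For the third level the computed result is a barrier in electronic energy above the minimum at the reactant end of the path at ωB97M-V/def2-TZVP//B3LYP-D3(BJ)/def2-SVP in the gas phase that comes to 7.6 kcal/mol.

You may also ask where the product minimum lies relative to the reactant minimum. The optimised structures show a reaction energy of -72.5 kcal/mol in electronic energy between the minima at the two ends of the path at B3LYP-D3(BJ)/def2-SVP in the gas phase. Leaving the dispersion term out of the energy leads to a reaction energy of -74.4 kcal/mol in electronic energy between the minima at the two ends of the path at B3LYP/def2-SVP//B3LYP-D3(BJ)/def2-SVP in the gas phase. The remaining single points come to a reaction energy of -72.3 kcal/mol in electronic energy between the minima at the two ends of the path at ωB97M-V/def2-TZVP//B3LYP-D3(BJ)/def2-SVP in the gas phase.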